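`COC(=O)C[C:3](=[CH2:4])[CH2:8][S@@:5](C)=[O:7]>>COC(=O)C[C:3]([CH2:4][O:7][S:5]C)=[CH2:8]`

`C[S@@:5]([CH2:8][C:3](OC(F)(F)F)=[CH2:4])=[O:7]>>C[S:5][O:7][CH2:4][C:3](OC(F)(F)F)=[CH2:8]`

Read from left to right, both reactions drawn here are of one class: each is a [2,3]-sigmatropic rearrangement of an allylic sulfoxide or selenoxide (the Mislow-Evans type).

One group separates the two structures: the (methoxycarbonyl)methyl member carries on C3 a methylene joined to a methyl ester group, and the trifluoromethoxy member carries on C3 an oxygen joined to a trifluoromethyl group. The rest of the drawing is shared, labels included, except that the reactants are drawn with opposite configurations at sulfur, which has no bearing on the barriers. Each reactant is a sulfoxide. S5 bears a methyl group, the doubly bonded O7 and an allyl chain through C8; that chain runs from C8 to C3 and ends in the methylene carbon C4, doubly bonded to C3. In the same step, C4-O7 forms and C8-S5 breaks. The five reacting atoms C3, C4, O7, S5 and C8 make a ring at the transition state. C3-C8 rises to a double bond, C4-C3 drops to a single bond, and S5-O7 drops to a single bond. The varied group stands on C3, the middle carbon of the allyl unit, which is neighbour to both C4 and C8, the carbons at the bonds that form and break. Each product has C8 as a terminal methylene doubly bonded to C3, with the varied group still on C3. C4 carries O7, which is joined to S5 and its methyl group.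

The kind of energy and the level stay the same throughout: electronic energy, at B3LYP-D3(BJ)/def2-SVP; for either member a barrier is the height above the reactant at its lowest located minimum; which barrier is the lower is said only for gaps over 1.0 kcal/mol; the energies in both media rest on the geometries optimised in the gas phase.

In the gas phase the barrier is 15.8 kcal/mol for the (methoxycarbonyl)methyl member and 16.2 kcal/mol for the trifluoromethoxy member: 0.4 kcal/mol apart, and so too close to call.

The (methoxycarbonyl)methyl member's barrier stands at 18.7 kcal/mol and the trifluoromethoxy member's at 17.5 kcal/mol in a conductor-like polarizable continuum model of acetonitrile; between the two lies a gap of 1.2 kcal/mol, the trifluoromethoxy member being the lower.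

The barriers move by +2.9 kcal/mol for the (methoxycarbonyl)methyl member and by +1.3 kcal/mol for the trifluoromethoxy member between the gas phase and the conductor-like model of acetonitrile; the trifluoromethoxy member's barrier less the (methoxycarbonyl)methyl member's makes a gap of +0.4 kcal/mol before the change and of -1.2 kcal/mol after, a move of 1.6 kcal/mol.

For the 156 pairs counted in this class, which 125 reactions make up, a barrier's move has a median size of 2.8 kcal/mol, a gap's move one of 0.5 kcal/mol, and eight of ten gaps move by no more than 1.2 kcal/mol; among the 86 pairs with a called gap in the gas phase the order is the same in the conductor-like model of acetonitrile for 73, the other way round for none and too close to call for 13; the count holds this pair too.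

If a further pair of this class is in question, the gap in the gas phase stands for the gap in the conductor-like model of acetonitrile, give or take 1.2 kcal/mol in eight cases of ten; a barrier by itself moves by 2.8 kcal/mol in the median, at least twice as far as a gap (0.5 kcal/mol); these numbers leave aside how near the continuum model comes to the truth.

Worked on this pair: a move of 1.6 kcal/mol, beyond the 1.2 kcal/mol that eight of ten keep; in the gas phase the two are too close to call; in the conductor-like model of acetonitrile the trifluoromethoxy member has the lower barrier.

How often such an estimate holds was counted on some computed cases of the class; for further cases it may hold less often.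

Outside that comparison, on the same geometries, the more reliable ωB97M-V/def2-TZVP gives gas-phase barriers of 29.9 kcal/mol for the (methoxycarbonyl)methyl member and 28.0 kcal/mol for the trifluoromethoxy member. By those values the trifluoromethoxy member has the lower barrier.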